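Read the labels in `Clc1ccc([N:1]=[N+:8]=[N-:4])cc1.Clc1cccc([C:3]#[N:6])c1>>Clc1ccc(-[n:1]2[n:8][n:4][n:6][c:3]2-c2cccc(Cl)c2)cc1` for the bonds that have to be made and broken. As drawn, from left to right, this step is a 1,3-dipolar cycloaddition of an organic azide to a cyano group.

N1-C3 and N4-N6 are the two new bonds, and each runs from the azide to the cyano group. On the left stand two separate molecules. One is the azide, a benzene ring with chlorine para to a chain of three nitrogens: N1 is attached to the ring, N8 in the middle carries a formal plus charge, and N4 at the end carries a formal minus charge. The other is a benzonitrile, a benzene ring with chlorine meta to the cyano group, whose carbon is C3 and whose nitrogen is N6. On the right stands one molecule, a tetrazole: a five-membered ring of N1, N8, N4, N6 and C3, four nitrogens and one carbon, with both formal charges gone. No pair of atoms comes apart altogether. The C3-N6 triple bond is lost, and those two atoms are now joined by a ring bond. N1-N8 and N8-N4, both drawn double in the azide, also become ring bonds. N4 and N6 carry no substituent, while N1 carries the para-chlorophenyl ring and C3 the meta-chlorophenyl ring, and in the tetrazole these two rings stand on adjacent ring atoms.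

Energies, geometries and harmonic frequencies alike come from B3LYP-D3(BJ)/def2-SVP, gas phase; for both reaction energies the reactant side's energy is taken off the product side's: a difference between the separate, relaxed molecules of the two sides; in this class two molecules become one; ideal gases, 1 atm for each species, 298.15 K: so the free energies are defined; the entropy term is the step's change of entropy times minus the temperature, and entropy that is lost gives that term a plus sign. For this step the calculation gives a reaction energy of -28.4 kcal/mol in electronic energy and of -11.2 kcal/mol in free energy: its correction is +17.2 kcal/mol. By itself the entropy term is +14.5 kcal/mol: of two molecules' translation and rotation only one molecule's is left in the product; what is left of the correction, +2.7 kcal/mol, is zero-point energy and thermal enthalpy. Taking every class together, over 30,148 computed steps in which two molecules become one, none larger than 28 non-hydrogen atoms, the middle one of the corrections is +18.1 kcal/mol; four in five stay between +16.0 kcal/mol and +19.8 kcal/mol; a step of an unknown class can go by the rule by the count of molecules: add 18.1 kcal/mol to its electronic reaction energy, with a margin of 2.1 kcal/mol. That count is mostly of cycloadditions, though, and a whole class of any kind can lie outside its margin, often at about 15 kcal/mol. In this one class 31 steps are counted: median correction +17.5 kcal/mol, four fifths of them between +16.9 kcal/mol and +18.2 kcal/mol; this step lies inside that range. The class's own rule puts the reaction energy in free energy of a further step of the class at its electronic reaction energy plus 17.5 kcal/mol, margin 0.7 kcal/mol, that range's farthest reach from its median, which covers at least four in five of the counted steps; the two margins come from how far the corrections scatter; the error of the level itself is in neither. This step by the count of molecules: -10.3 kcal/mol, against -11.2 kcal/mol from the calculation, a gap of 0.9 kcal/mol, inside the count's margin of 2.1 kcal/mol. Worked with the class's median, -28.4 kcal/mol plus 17.5 kcal/mol comes to -10.9 kcal/mol, which lies 0.3 kcal/mol from the computed -11.2 kcal/mol, inside the class's margin of 0.7 kcal/mol; the nearer estimate is the class's.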